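`CC(=O)N(C)[C:3]1=[CH:7][C@@H:10]2[CH2:4][CH2:6][C@H:11]1[C:9](C#N)=[C:2]2C#N`

The bonds at issue are C10-C4 and C11-C6, which have to be broken, with no new link to be made between atoms that start apart: `CC(=O)N(C)[C:3]1=[CH:7][C@@H:10]2[CH2:4][CH2:6][C@H:11]1[C:9](C#N)=[C:2]2C#N>>CC(=O)N(C)[c:3]1[cH:7][cH:10][c:2](C#N)[c:9](C#N)[cH:11]1.[CH2:4]=[CH2:6]`. The step drawn here, read from left to right, is a retro-Diels-Alder loss of an alkene from a bicyclooctadiene to an arene.

The reactant is a bicyclic diene. C10 and C11 are its two bridgeheads, each carrying one hydrogen, and three bridges join them: C7-C3 and C9-C2, both drawn as double bonds, and the saturated bridge of the methylene carbons C4 and C6. C3 carries the nitrogen of an amide, and that nitrogen bears a methyl group and an acetyl group. C7 carries one hydrogen, and C2 and C9 each carry a cyano group. Breaking C10-C4 and C11-C6 releases the saturated bridge as one molecule, ethene, and C6-C4 rises to a double bond. The six carbons left behind, C3, C7, C10, C2, C9 and C11, make up the six-membered ring of the arene. C10-C7, C10-C2, C3-C11 and C11-C9, single bonds as drawn in the reactant, gain double-bond character in that ring. C7-C3 and C9-C2 are drawn as ring bonds of the arene in the product. In the arene, C2 lies para to C3 and C9 meta to it, with the two cyano groups on neighbouring carbons.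

The level is B3LYP-D3(BJ)/def2-SVP throughout, and the kind of energy is electronic; a barrier is counted from the reactant at its lowest located minimum; every structure stays as optimised in the gas phase; a solvent model changes the energy alone. The barrier of this step is 32.0 kcal/mol in the gas phase, 30.9 kcal/mol in a conductor-like polarizable continuum model of acetonitrile, and the shift is -1.1 kcal/mol. Across the 158 steps counted in this class, the same change of medium shifts the barrier by -0.7 kcal/mol in the median, and by -1.2 kcal/mol to -0.1 kcal/mol in eight of ten; this step is one of the counted; it lies within that span. With a further step of the class in view, the class's rule gives that step's barrier in the conductor-like model of acetonitrile as the one in the gas phase less 0.7 kcal/mol, plus or minus 0.6 kcal/mol, the farthest that the span runs from its median; that margin is on the change of medium alone; with 0.6 kcal/mol of margin on 0.7 kcal/mol, eight cases of ten share the sign of the shift, while its size runs from -1.2 kcal/mol to -0.1 kcal/mol. Worked through for this step, 32.0 kcal/mol less 0.7 kcal/mol equals 31.3 kcal/mol; computed in the conductor-like model of acetonitrile, the barrier is 30.9 kcal/mol, and that leaves 0.4 kcal/mol, inside the margin; without the 0.7 kcal/mol of the rule the gap is 1.1 kcal/mol.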